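A: The forecaster thought of one conjugated triene chain, seven carbons from end to end, with a trifluoroacetyl group hanging on it.

B: Which chain? Put the step on the table.

A: Drawn with labels, the step is `O=C(C(F)(F)F)[C:9](=[CH2:5])/[CH:3]=[CH:8]\[CH:6]=[CH:4]/[CH3:7]>>O=C(C(F)(F)F)/[C:9]([CH3:5])=[CH:3]/[CH:8]=[CH:6]\[CH:4]=[CH2:7]`.

B: Read it for me. What changes?

A: The methyl carbon C7 carries H7 on the left, and the methylene end C5 carries it on the right. The H7-C7 bond breaks and the H7-C5 bond forms. Along the chain, C7-C4, C6-C8 and C3-C9 rise to double bonds, while C4-C6, C8-C3 and C9-C5 drop to single bonds. C9 bears the trifluoroacetyl group on both sides.

A: The step drawn here, read from left to right, is a [1,7]-sigmatropic hydrogen shift.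

B: Suppose all one has is these structures. What would the transition state look like?

A: The forecaster pictured both bonds to H7 well stretched, with the hydrogen bridging C7 and C5 in a nearly symmetric geometry. It expected a central transition state.

B: Any difference between the two bonds?

A: It expected H7-C7 to be a little shorter than H7-C5.

B: And the height of the barrier? What did the substituent do in that reasoning?

A: The forecaster reasoned that the trifluoroacetyl group would polarize the conjugated chain. It thought the group would trim the barrier a bit.

B: Then to the calculation. What sits at the saddle point?

A: The optimised structure has a single imaginary frequency of 1317i cm-1.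

B: Begin with the bond that breaks.

A: Along that bond the calculation has an H7-C7 distance of 1.10 Å at the reactant end of the path and an H7-C7 distance of 1.35 Å at the transition state. The forecast of 1.40 Å for H7-C7 is 0.05 Å longer than the calculated value and counts as a hit.

B: Now the bond that forms.

A: Here the calculation sets an H7-C5 distance of 1.10 Å at the product end of the path beside an H7-C5 distance of 1.36 Å at the transition state. The forecast of 1.48 Å for H7-C5 is 0.12 Å longer than the calculated value.

B: Where does that leave the hydrogen between C7 and C5?

A: The bond orders are of Wiberg's kind, in the IAO basis and the charges are IAO charges, at B3LYP-D3(BJ)/def2-SVP. The saddle point carries a bond order of 0.45 for H7-C5 at the transition state and a bond order of 0.46 for H7-C7. H7-C5 stands at 48% of its change in bond order, and H7-C7 stands at 51% of its change in bond order. The two forming and breaking bonds have made 50% of their change in bond order on average. The blind forecast that the transition state would be central holds: the saddle point is central.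

B: What of the distances side by side, and the imaginary mode?

A: H7-C5 at the transition state, 1.36 Å, and H7-C7, 1.35 Å, are about the same. H7-C5 makes up 50% of the stretching of the two forming and breaking bonds in the imaginary mode, and H7-C7 makes up 50% of the stretching of the two forming and breaking bonds in the imaginary mode. H7-C7 and H7-C5 are about equally far along at the transition state.

B: And the six chain bonds?

A: One set, drawn double on the right, shows a bond order of 1.34 for C7-C4 at the transition state, a bond order of 1.37 for C6-C8 and a bond order of 1.34 for C3-C9. The other set, drawn double on the left, shows a bond order of 1.49 for C4-C6, a bond order of 1.48 for C8-C3 and a bond order of 1.32 for C9-C5. Along the path the bonds change in one stage.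

B: How does charge sit on the three atoms that carry the shift?

A: H7 goes with 0.14 e on H7 at the reactant end of the path and 0.16 e on H7 at the transition state. For the carbon it leaves, the calculation has -0.39 e on C7 at the reactant end of the path and -0.31 e on C7 at the transition state. The arriving end shows -0.22 e on C5 at the reactant end of the path and -0.32 e on C5 at the transition state.

B: Now energy. How do the two ends of the path compare?

A: Unless something else is named, an energy here is a free energy (low modes after Grimme, 1 atm) at ωB97M-V/def2-TZVP on geometries from B3LYP-D3(BJ)/def2-SVP in the gas phase, and a barrier is counted from the minimum at the reactant end of the path. The step comes with a 0.8 kcal/mol reaction energy in free energy (low modes after Grimme, 1 atm) between the minima at the two ends of the path at ωB97M-V/def2-TZVP//B3LYP-D3(BJ)/def2-SVP in the gas phase.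

B: Does a continuum around the molecule move the climb?

A: Going from the gas phase to the SMD (solvation model based on density) continuum model of acetonitrile at B3LYP-D3(BJ)/def2-SVP, in electronic energy, moves the barrier, counted from the reactant at its lowest located minimum, by 0.5 kcal/mol, which counts as about the same. Going from the gas phase to the SMD (solvation model based on density) continuum model of toluene at B3LYP-D3(BJ)/def2-SVP, in electronic energy, moves the barrier, counted from the reactant at its lowest located minimum, by 0.3 kcal/mol, which counts as about the same.

B: And the barrier itself, across the methods?

A: Keeping the structures of the saddle point and of the minima on both sides as B3LYP-D3(BJ)/def2-SVP gave them, the barrier in free energy (low modes after Grimme, 1 atm) above the minimum at the reactant end of the path in the gas phase is 12.3 kcal/mol at B3LYP-D3(BJ)/def2-SVP, 14.2 kcal/mol at B3LYP-D3(BJ)/def2-TZVP, 18.4 kcal/mol at M06-2X/6-31G(d), 16.6 kcal/mol at ωB97X-D/def2-SVP and 21.3 kcal/mol at ωB97M-V/def2-TZVP. The blind forecast of 22.0 kcal/mol for the barrier in free energy (low modes after Grimme, 1 atm) above the minimum at the reactant end of the path at ωB97M-V/def2-TZVP//B3LYP-D3(BJ)/def2-SVP in the gas phase lies 0.7 kcal/mol over the calculated value and counts as a hit.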